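`CO/[CH:7]=[CH:8]\[CH:2]=[CH2:5].O=C[CH:1]=[CH2:6]`

A single group separates the two reactions: the formyl group on C1 of `[CH2:6]=[CH:1]C=O` is replaced by the nitro group on C1 of `C=C[N+](=O)[O-]`. Nothing else in the two structures differs, and the diene `C=C/C=C\OC` stands in both. The formyl reaction, with labels on the reacting atoms, is `CO/[CH:7]=[CH:8]\[CH:2]=[CH2:5].O=C[CH:1]=[CH2:6]>>CO[C@H:7]1[CH:8]=[CH:2][CH2:5][C@H:1](C=O)[CH2:6]1`; the nitro reaction is `CO/[CH:7]=[CH:8]\[CH:2]=[CH2:5].O=[N+]([O-])[CH:1]=[CH2:6]>>CO[C@H:7]1[CH:8]=[CH:2][CH2:5][C@H:1]([N+](=O)[O-])[CH2:6]1`.

The varied group thus sits directly on an atom that gains a bond. C1 and C6 are the two atoms of the double bond of the partner, and the group stands on only one of them, while C6 is a methylene end. Each end of the diene meets one of these atoms: C5-C1 forms, and C7-C6 forms. C2-C8 rises to a double bond, while C5-C2, C8-C7 and C1-C6 drop to single bonds. The product is a six-membered ring. In each product C1 carries the group and C7 the methoxy group, with the methylene C6 between them.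

How high is the barrier with each group? What differs at the transition state, and where does the step end?

Unless something else is named, an energy here is an electronic energy at ωB97M-V/def2-TZVP on geometries from B3LYP-D3(BJ)/def2-SVP in the gas phase, and a barrier is counted from the separated molecules. For this exchange of groups, the calculation finds that from the formyl member to the nitro member the barrier in electronic energy above the separated molecules at ωB97M-V/def2-TZVP//B3LYP-D3(BJ)/def2-SVP in the gas phase goes down by 1.6 kcal/mol, from 20.4 kcal/mol to 18.8 kcal/mol.

Now the transition states. Charges are IAO charges and bond orders are Wiberg bond orders in the IAO basis, at B3LYP-D3(BJ)/def2-SVP. How far along the path does each one stand? In the calculation, the transition state is early in both members. The two members are about the same in the mean share of their change in bond order that the two forming bonds have made, the charge on C5 and the charge on C7, all at the transition state.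

The two groups stand on C1. The bond to ask about now is C5-C1, and beside it C7-C6. Which of the two new bonds has come further? At the transition state of the formyl member, C7-C6 is further along than C5-C1.

What charge sits on C1 itself, the atom that carries the group? The charge on C1 at the transition state of the formyl member, -0.19 e, is more negative than that at the transition state of the nitro member, -0.11 e. At C6, the other atom of the same double bond, the charge on C6 at the transition state of the formyl member, -0.26 e, is more positive than that at the transition state of the nitro member, -0.29 e.

How evenly do the bonds change? The synchronicity at the transition state of the nitro member, 0.89, is larger than that at the transition state of the formyl member, 0.78.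

Where does the step end? For the two six-membered rings, the reaction energy in electronic energy between the separate, relaxed molecules of the two sides at ωB97M-V/def2-TZVP//B3LYP-D3(BJ)/def2-SVP in the gas phase for the formyl member, -43.1 kcal/mol, is higher than that for the nitro member, -48.3 kcal/mol.

One pair of barriers remains: the barrier in electronic energy above the separated molecules at B3LYP-D3(BJ)/def2-SVP in the gas phase for the nitro member, 11.7 kcal/mol, is lower than that for the formyl member, 13.6 kcal/mol.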